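In `C[n:4]1[n:8][n:7][c:3](CCc2ccccc2)[n:6]1>>C[N-:4][N+:6]#[C:3]CCc1ccccc1.[N:8]#[N:7]` four bonds change: C3-N7 and N4-N8 break, while C3-N6 and N8-N7 stay in place and stand in the products as triple bonds. No new bond arises between atoms that are apart in the reactant.

As drawn, from left to right, this step is a loss of dinitrogen from a 2,5-disubstituted tetrazole to a nitrile imine.

The reactant is `C[n:4]1[n:8][n:7][c:3](CCc2ccccc2)[n:6]1`. Its ring has five atoms, four nitrogens and one carbon. Going round it from the nitrogen that bears the methyl group, N4 is joined to N8, N8 to N7, N7 to C3, C3 to N6, and N6 back to N4. The two ring bonds that break share no atom. N7 and N8, the atoms they cut out of the ring, are bonded to each other, and on the other way round the ring N6 lies between C3 and N4.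

The substituents stand on two of the reacting atoms. N4 carries the methyl group. C3, the one ring carbon, carries a chain of two methylene groups, and the phenyl group is attached to the second of these, so a methylene group is the direct neighbour of C3 and the phenyl group stands at the end of the chain. N6, N7 and N8 carry no substituent at all.

One of the products is `[N:8]#[N:7]`. It consists of N8 and N7 alone, and N8-N7 is drawn there as a triple bond. The other product is `C[N-:4][N+:6]#[C:3]CCc1ccccc1`, an open chain in which the three ring atoms that remain are still linked in their old sequence: C3 to N6, and N6 to N4. C3-N6 is drawn in it as a triple bond, and C3 keeps the chain with the phenyl group. N6 bears a formal positive charge, while N4 bears a formal negative charge and keeps the methyl group. The reactant is drawn with no formal charges, and the two charges of the open-chain product cancel. One molecule thus stands at the left of the arrow and two at the right, and no bond inside the methyl group, the methylene chain or the phenyl group is among those that change.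

At B3LYP-D3(BJ)/def2-SVP in the gas phase: electronic energies, counted from the minimum at the reactant end of the path; a bond's progress is the share made of its change in Wiberg bond order between the path's two ends. This step's barrier is 43.3 kcal/mol and its reaction energy +23.1 kcal/mol. At the saddle point C3-N7 measures 1.80 Å (bond order 0.53) and N4-N8 measures 2.15 Å (bond order 0.34). The 74 steps of its class, computed alike, have a median of 68% for how far the two breaking bonds have come at the saddle point, and eight of ten lie between 67% and 71%; here it is 68% on the mean: this step lies at that median. Halved at the median of their reaction energies, +20.4 kcal/mol, these steps show a median of 68% at the saddle points of the less uphill half and of 69% in the other half: in this class the two halves do not part clearly; this step is of the more uphill half. Three classes, computed alike and ordered by their median reaction energies, each with that median and, behind it, the median of how far the bonds have come at its saddle points: a 1,3-dipolar cycloaddition of an azomethine imine to an alkyne, 57 steps: -58.7 kcal/mol, 24%; a ring closure of an alpha-diazoimine to a 1,2,3-triazole, 54 steps: -22.4 kcal/mol, 20%; this step's class, 74 steps: +20.4 kcal/mol, 68%.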